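`CCC(=O)[C:3](=[O:7])[CH2:9][SiH:2](C)C>>CCC(=O)[C:3]([O:7][SiH:2](C)C)=[CH2:9]`

`C[SiH:2](C)[CH2:9][CH:3]=[O:7]>>C[SiH:2](C)[O:7][CH:3]=[CH2:9]`

As drawn, from left to right, either reaction is a 1,3-shift of a silyl group from carbon to oxygen.

The single change between the two structures lies on C3: the propanoyl member carries a propanoyl group there, and the hydrogen member carries a hydrogen atom. In each reactant, a dimethylsilyl group with its silicon labelled Si2 is bonded to the methylene carbon C9. C9 is bonded to the carbonyl carbon C3, and C3 is doubly bonded to the oxygen O7. The hydrogen member's reactant is an aldehyde; the propanoyl member's reactant is a diketone with its two carbonyl groups on adjacent carbons. In both reactions, Si2-O7 forms and Si2-C9 breaks. C9-C3 rises to a double bond, and C3-O7 drops to a single bond. The varied group therefore stands directly on C3, the atom between O7 and C9, which keeps both of these neighbours. The carbonyl group and the ethyl group of the propanoyl substituent are drawn unchanged on both sides. Each product is a silyl enol ether: C9 is a terminal methylene carbon, O7 links C3 to Si2, and C3 still bears the propanoyl group or the hydrogen atom.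

Each structure is the one optimised in the gas phase, with the solvent model added by a single-point calculation; the barriers are given in electronic energy, all of them at B3LYP-D3(BJ)/def2-SVP; a barrier means, for both members, the height above the reactant at its lowest located minimum; no lower barrier is named where the two lie within 1.0 kcal/mol. The propanoyl member's barrier stands at 36.3 kcal/mol and the hydrogen member's at 35.0 kcal/mol in the gas phase; the hydrogen member's is the lower by 1.3 kcal/mol. The propanoyl member comes to a barrier of 36.7 kcal/mol in a conductor-like polarizable continuum model of acetonitrile, the hydrogen member to one of 36.0 kcal/mol; with 0.7 kcal/mol between the two, the barriers are too close to call. Between the gas phase and the conductor-like model of acetonitrile the two barriers move by +0.4 kcal/mol (the propanoyl member) and +1.0 kcal/mol (the hydrogen member); with its sign, as the hydrogen member's barrier less the propanoyl member's, the gap reads -1.3 kcal/mol and then -0.7 kcal/mol: a move of 0.6 kcal/mol. Over 196 counted pairs, made of 185 reactions of this class, the median size of a barrier's move is 0.8 kcal/mol, that of a gap's move 0.5 kcal/mol; 0.9 kcal/mol or less is the move of eight gaps in ten; the order that is called in the gas phase, in 127 pairs, stands in the conductor-like model of acetonitrile in 114, is turned round in none and is too close to call in 13; this pair is one of those counted. For a further pair of this class, the gap in the conductor-like model of acetonitrile is estimated as the gap in the gas phase, plus or minus 0.9 kcal/mol in eight cases of ten; a barrier by itself moves by 0.8 kcal/mol in the median, more than a gap (0.5 kcal/mol) but less than twice as far; none of these numbers says how accurate the continuum model is. With 0.6 kcal/mol, the move of this pair's gap lies within the allowance of 0.9 kcal/mol; and the order that is called in the gas phase cannot be called in the conductor-like model of acetonitrile.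

How often such an estimate holds was counted on some computed cases of the class; for further cases it may hold less often.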